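`CO[c:8]1o[cH:1][cH:3][cH:6]1.COC(=O)[CH:9]=[O:5]`

What does exchanging the methoxy group on C8 of a furan for an acetamido group do to the barrier and to the transition state of its addition across an aldehyde carbonyl group? The methoxy member is drawn as `CO[c:8]1o[cH:1][cH:3][cH:6]1.COC(=O)[CH:9]=[O:5]>>COC(=O)[C@H:9]1[C@H:1]2O[C@:8](OC)([CH:6]=[CH:3]2)[O:5]1` and the acetamido member as `CC(=O)N[c:8]1o[cH:1][cH:3][cH:6]1.COC(=O)[CH:9]=[O:5]>>COC(=O)[C@@H:9]1[C@@H:1]2O[C@@:8](NC(C)=O)([CH:6]=[CH:3]2)[O:5]1`. The aldehyde partner `COC(=O)C=O` is the same in both reactions.

Reading the drawings, C1 and C8 are the two ring carbons joined to the ring oxygen, C9 is the aldehyde carbon, and O5 is its oxygen. Two bonds form: C1-C9 and C8-O5. C9-O5 drops to a single bond, C1-C3 and C6-C8 drop to single bonds, and C3-C6 rises to a double bond. The varied group sits directly on C8, an atom that gains a bond, and it is attached there through oxygen in one member and through nitrogen in the other. C1, at the opposite end of the furan, carries a hydrogen in both.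

Three questions are open. How high is the barrier in each member? Which of the two new bonds has come further at the transition state, the one at the substituted carbon or the one at C1? And where does each reaction end?

Start with the barrier. The level is ωB97M-V/def2-TZVP//B3LYP-D3(BJ)/def2-SVP in the gas phase, the energies are given in electronic energy and a barrier is counted from the separated molecules, unless something else is named. For this pair, from the methoxy member to the acetamido member the barrier in electronic energy above the separated molecules at ωB97M-V/def2-TZVP//B3LYP-D3(BJ)/def2-SVP in the gas phase goes up by 3.6 kcal/mol, from 7.0 kcal/mol to 10.6 kcal/mol.

Now the transition states. In the methoxy member the reacting atoms form a ring of six atoms, exo, with the ester carbonyl group on C9 s-trans. In the acetamido member the reacting atoms form a ring of six atoms, exo, with that carbonyl group s-trans.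

The bond to look at is C8-O5, on the carbon that bears the group, and then its partner C1-C9. By bond order is meant the Wiberg bond order in the IAO basis, at B3LYP-D3(BJ)/def2-SVP. Taking the members in turn, at the transition state of the methoxy member, C1-C9 is further along than C8-O5, and C1-C9 is further along than C8-O5 at the transition state of the acetamido member. Across the path as a whole, the transition state is central in both members. As for the progress of the bonds, the two members are about the same in the mean share of their change in bond order that the two forming bonds have made, the share of its change in bond order that C1-C9 has made, the share of its change in bond order that C8-O5 has made and the synchronicity, all at the transition state.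

That leaves the end of the step. In each product C8 is bonded to the former ring oxygen, to O5, to C6 and to the varied group, and C1 is bonded to C9. Comparing the two products with their starting molecules, the reaction energy in electronic energy between the separate, relaxed molecules of the two sides at ωB97M-V/def2-TZVP//B3LYP-D3(BJ)/def2-SVP in the gas phase for the acetamido member, -7.4 kcal/mol, is higher than that for the methoxy member, -11.6 kcal/mol.

Finally, the barrier in electronic energy above the separated molecules at B3LYP-D3(BJ)/def2-SVP in the gas phase for the methoxy member, 4.9 kcal/mol, is lower than that for the acetamido member, 9.8 kcal/mol.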